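A: Take the reactant, `C/[CH:2]=[CH:1]\[CH:9](O)[OH:5]`. C9 bears two hydroxyl groups, one of them O5, and it is bonded to C1. C1 is doubly bonded to C2, and C2 carries a methyl group.

B: And the product?

A: `C[C@H:2]([OH:5])/[CH:1]=[CH:9]/O`. There O5 sits on C2, beside the methyl group, and C9 keeps its other hydroxyl group.

B: Name the changes for me.

A: C2-O5 forms. C9-O5 breaks. C1-C2 drops to a single bond. C9-C1 rises to a double bond. The whole reaction is `C/[CH:2]=[CH:1]\[CH:9](O)[OH:5]>>C[C@H:2]([OH:5])/[CH:1]=[CH:9]/O`, and the reacting atoms C9, C1, C2 and O5 form a ring of four atoms at the transition state.

B: What would one expect from the drawings alone?

A: The forecaster pictured a hydroxide-like or hydroxyl-like fragment hovering over an allyl frame, so it expected both carbon-oxygen distances to be long. The forecaster reasoned that the hydroxyl group remaining on C9 would stabilise positive charge there, and that the methyl group on C2 would help the other terminus somewhat. Both effects should bring the barrier below what it assumed for an unsubstituted allyl alcohol shift.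

B: Which bond did it put further along at the saddle point?

A: The forecaster argued that the donor on C9 would make cleavage of C9-O5 easy. It thought the positive charge would rest mainly on C9, so that C2 would be the weaker electrophile and C2-O5 would have gained little order. The breaking bond was therefore expected to be further changed than the forming one.

The RGD1 data set gives the saddle point and the energies: electronic energies at B3LYP-D3/TZVP in the gas phase, each side as the set optimised it. Ours, on the set's geometries, are the bond orders (Wiberg, IAO basis) and the IAO charges, at B3LYP-D3(BJ)/def2-SVP. The set assigned the saddle point to this reaction with a trained classifier, and it reports no path followed from it at a DFT level.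

B: How do the two oxygen contacts stand?

A: In the optimised saddle point, C2-O5 at the transition state, 2.28 Å, and C9-O5, 2.28 Å, are about the same. For the forming bond, the blind forecast of 2.25 Å for C2-O5 at the transition state was 0.03 Å too short, which counts as a hit. The forecast of 2.15 Å for C9-O5 was 0.13 Å too short, which counts as a hit.

B: Equal lengths, then. What do the bond orders show?

A: The Wiberg analysis has a bond order of 0.34 for C2-O5 and a bond order of 0.32 for C9-O5. Concerning the shares of change, the forecast that C9-O5 would be further along than C2-O5 at the transition state holds: at the transition state, C2-O5 is less advanced than C9-O5; by the shares of their change, 69% for C9-O5 and 35% for C2-O5.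

B: And the carbon frame?

A: It shows a bond order of 1.50 for C1-C2 and a bond order of 1.38 for C9-C1.

B: Where does that place the saddle point between the two sides?

A: On average the two forming and breaking bonds stand at 52% of their change in bond order, and the transition state is central.

B: How high is the climb?

A: The calculation finds a 59.8 kcal/mol barrier above the reactant. On that height, the blind forecast of 52.0 kcal/mol for the barrier was 7.8 kcal/mol too low.

B: How do the two sides compare?

A: Between them stands a 3.8 kcal/mol reaction energy.

B: And the way back?

A: The back reaction faces a reverse barrier of 56.0 kcal/mol above the product.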